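Picture what the forecaster had on the desk: two drawn molecules, the product, the bonds that change, and the question. What was missing? Every number of the calculation. Let us set the scene the same way. The reaction is `[CH:6]#[N+:7][NH-:3].COC(=O)O[CH:9]=[CH2:4]>>COC(=O)O[C@@H:9]1[NH:3][N:7]=[CH:6][CH2:4]1`, and partner A is `[CH:6]#[N+:7][NH-:3]`, which bears N3, C6 and N7, and partner B is `[CH2:4]=[CH:9]OC(=O)OC`, which bears C4 and C9. From the drawing alone you can read that C6-C4 forms and N3-C9 forms, so a five-membered ring closes. C9 carries the oxygen of the carbonate group, and C4 is the methylene end of the alkene.

How did the reasoning go from there? The forecaster reasoned that the oxygen on C9 would push electron density toward C4. It thought that C6 would be the electron-seeking end of the three-atom unit, and that the carbon-carbon contact should therefore be the tighter of the two at the saddle point. The nitrogen-carbon contact was expected to stay longer, since C9 is the substituted carbon and could carry some positive character. For the barrier, the forecaster argued that both molecules are small and that their frontier orbitals should pair well, so the climb should be an easy one. Finally, the forecaster reasoned that making two sigma bonds and a ring should release a great deal of energy, and that the saddle point should therefore come early.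

Now turn to the optimised saddle point, and take the geometry before any energy. What is the carbon-carbon distance there? The structure has C6-C4 at 2.28 Å at the transition state. On that distance, the forecast of 2.20 Å for C6-C4 came out 0.08 Å too short, which counts as a hit. And the other contact? You find N3-C9 at 2.44 Å. The forecast of 2.48 Å for N3-C9 came out 0.04 Å too long, which counts as a hit.

Lengths tell you where the atoms stand; bond orders tell you how much bonding there is. A word on definitions: bond orders are Wiberg bond orders in the IAO basis and charges are IAO charges, at B3LYP-D3(BJ)/def2-SVP. With that settled, C6-C4 has covered 28% of the way to its product bond order at the transition state, and N3-C9 has covered 19% of the way to its product bond order. Averaging is done for you too: on average the two forming bonds stand at 23% of their change in bond order. Where, then, does the saddle point lie on the path? Here the blind forecast that the transition state would be early holds: the saddle point is early.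

That leaves the energies, and you need a convention before you read one: barriers are counted from the complex of the two partners; unless something else is named they are given in electronic energy, in the gas phase, at ωB97M-V/def2-TZVP//B3LYP-D3(BJ)/def2-SVP. The whole change from end to end comes out as a -69.5 kcal/mol reaction energy in electronic energy between the minima at the two ends of the path at ωB97M-V/def2-TZVP//B3LYP-D3(BJ)/def2-SVP in the gas phase. How high is the climb? The calculation finds a 12.6 kcal/mol barrier in electronic energy above the complex of the two partners at ωB97M-V/def2-TZVP//B3LYP-D3(BJ)/def2-SVP in the gas phase. As for that height, the blind forecast of 11.0 kcal/mol for the barrier in electronic energy above the complex of the two partners at ωB97M-V/def2-TZVP//B3LYP-D3(BJ)/def2-SVP in the gas phase came out 1.6 kcal/mol too low, which counts as a hit.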